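Start at the reactant end of the path and accept only what the drawing shows: `[CH:9]#[N+:1][O-:7].CC(C)(C)[C:4](c1ncco1)=[S:5]>>CC(C)(C)[C@:4]1(c2ncco2)[O:7][N:1]=[CH:9][S:5]1`. The step drawn here, read from left to right, is a 1,3-dipolar cycloaddition of a nitrile oxide to a thiocarbonyl group.

One partner, `[CH:9]#[N+:1][O-:7]`, is a chain of three heavy atoms. C9 carries one hydrogen and is drawn with a triple bond to N1. N1 bears the formal positive charge and a single bond to O7, and O7 bears the formal negative charge. The other partner, `CC(C)(C)[C:4](c1ncco1)=[S:5]`, has its reacting pair in C4 and S5, joined by a drawn double bond. C4 also carries a tert-butyl group and a five-membered ring with one nitrogen and one oxygen in it, and neither of those groups is drawn with a changed bond on the right-hand side. The product is `CC(C)(C)[C@:4]1(c2ncco2)[O:7][N:1]=[CH:9][S:5]1`, and it holds a new five-membered ring. Walking round that ring gives C4, O7, N1, C9 and S5, and then C4 again. Two bonds form, C9-S5 and O7-C4. S5-C4 drops to a single bond. C9-N1 is drawn triple on the left and double on the right.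

Energies and distances have to come from the calculation. In what follows, energies are given in electronic energy at B3LYP-D3(BJ)/def2-SVP in the gas phase, unless something else is named, and a barrier is counted from the complex of the two partners. Bond orders are Wiberg bond orders in the IAO basis.

How far apart stand C9 and S5, and O7 and C4, at the near edge of the stretch in which the bonds change? At 2% of the stretch of the path in which the bonds change the electronic energy at B3LYP-D3(BJ)/def2-SVP in the gas phase is 4.2 kcal/mol above the complex of the two partners, with C9-S5 at 2.77 Å (bond order 0.07), O7-C4 at 2.76 Å (0.05).

Where along that stretch does the transition state lie? The transition state comes at 28% of the stretch of the path in which the bonds change.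

And how high does it stand? The calculation gives a barrier in electronic energy above the complex of the two partners at B3LYP-D3(BJ)/def2-SVP in the gas phase that comes to 7.6 kcal/mol, with a barrier in electronic energy above the complex of the two partners at ωB97M-V/def2-TZVP//B3LYP-D3(BJ)/def2-SVP in the gas phase that comes to 10.1 kcal/mol beside it.

As a pair, how far have C9-S5 and O7-C4 come at this point? The two forming bonds have made 23% of their change in bond order at the transition state, on average: by that measure (under 40% early, over 60% late) it is early; where it lies on the way, in per cent of the stretch, is another measure.

Now the atoms themselves, C9 and S5, O7 and C4, at that same point: at 28% of the stretch of the path in which the bonds change the electronic energy at B3LYP-D3(BJ)/def2-SVP in the gas phase is 7.6 kcal/mol above the complex of the two partners, with C9-S5 at 2.36 Å (bond order 0.32), O7-C4 at 2.56 Å (0.16). The point at 28% of that stretch is not the path's end: its energy stands 38.3 kcal/mol above the minimum at the product end of the path. The step has a reaction energy of -30.7 kcal/mol in electronic energy between the minima at the two ends of the path at B3LYP-D3(BJ)/def2-SVP in the gas phase. The path runs in one stage.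

Do C9-S5 and O7-C4 change together, or one after the other? Along the path O7-C4 lags behind C9-S5.

At what point of the stretch does each bond reach the middle of its change? C9-S5 reaches half of its change at 40% of the stretch of the path in which the bonds change, and O7-C4 reaches half of its change at 65% of that stretch. On the same geometries the more reliable ωB97M-V/def2-TZVP gives this step a reaction energy of -40.7 kcal/mol.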